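`C[CH:9]=[N+:3]=[N-:1].CO[C:2]#[CH:5]>>CO[C:2]1=[CH:5][N:1]=[N:3][C@@H:9]1C`

`COC(=O)[CH:9]=[N+:3]=[N-:1].CO[C:2]#[CH:5]>>COC(=O)[C@@H:9]1[N:3]=[N:1][CH:5]=[C:2]1OC`

One class holds both reactions shown: taken from left to right as drawn, either one is a 1,3-dipolar cycloaddition of a diazo compound to an alkyne.

Same in both reactions: the alkyne, with a methoxy group on C2 and a hydrogen on C5, and the diazo chain C9, N3, N1, with a formal plus charge on N3 and a formal minus charge on N1. In the methyl member and the methoxycarbonyl member alike, the left-hand side is two separate molecules and the right-hand side is one neutral molecule holding a ring of five atoms: C9, C2, C5, N1, N3. The right-hand side has two bonds that the left-hand side lacks, C9-C2 and N1-C5, both single as drawn. C2-C5, a triple bond on the left, is a double bond on the right, and C9-N3 drops to a single bond. No bond between two atoms breaks; the formal charges on N3 and N1 are gone. The one changed group stands on C9: a methyl group in the methyl member, a methoxycarbonyl group in the methoxycarbonyl member, attached through its carbonyl carbon. On the left-hand side C9 is the end of the diazo chain and carries that group and a hydrogen; on the right-hand side C9 is a ring atom bonded to N3 and C2, carrying those two again. On both sides the group sits directly on an atom whose bonds change.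

Lower means further towards the negative; at 1.0 kcal/mol or less apart, two reaction energies are too close to call; structures are not part of the comparison: reactants and products are those optimised at B3LYP-D3(BJ)/def2-SVP for both levels; either member's reaction energy is a difference between the separate, relaxed molecules of the two sides: right-hand side less left-hand side; the four reaction energies are electronic energies, computed for the gas phase.

The methyl member has a reaction energy of -65.8 kcal/mol at B3LYP-D3(BJ)/def2-SVP, the methoxycarbonyl member one of -54.8 kcal/mol: a difference of 11.0 kcal/mol, and the methyl member lies lower.

For the reaction energy at B3LYP-D3(BJ)/def2-TZVP the calculation returns -61.0 kcal/mol for the methyl member and -49.3 kcal/mol for the methoxycarbonyl member, so that the methyl member lies 11.7 kcal/mol lower.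

On paper, the methoxycarbonyl member's reaction forwards and the methyl member's backwards add up to an exchange, whose energy is the methoxycarbonyl member's reaction energy less the methyl member's.

On going from B3LYP-D3(BJ)/def2-SVP to B3LYP-D3(BJ)/def2-TZVP the reaction energy of the methyl member shifts by +4.8 kcal/mol, the one of the methoxycarbonyl member by +5.5 kcal/mol; the difference reads +11.0 kcal/mol at B3LYP-D3(BJ)/def2-SVP and +11.7 kcal/mol at B3LYP-D3(BJ)/def2-TZVP and so changes by 0.7 kcal/mol.

Within the class (566 counted pairs from 491 reactions), the median sizes are 5.3 kcal/mol for the shift of a reaction energy and 0.6 kcal/mol for the change of a difference; in eight pairs out of ten the change stays at 1.2 kcal/mol or less; of 448 pairs with a lower member at B3LYP-D3(BJ)/def2-SVP, that member is still the lower at B3LYP-D3(BJ)/def2-TZVP in 390, the other one in 3, and the call is too close in 55; this pair is one of the pairs counted for the class.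

If a pair is a new one of this class, the difference at B3LYP-D3(BJ)/def2-TZVP can be put equal to the one at B3LYP-D3(BJ)/def2-SVP, a rule that is off by 1.2 kcal/mol or less eight times out of ten; the ranking is kept in 390 of 448 ranked pairs; for a single reaction energy the median shift is 5.3 kcal/mol: at least twice a difference's 0.6 kcal/mol; the 1.2 kcal/mol reflects how the differences scatter, not how accurate either level is.

Held against that rule, this pair's difference changes by 0.7 kcal/mol, within the rule's 1.2 kcal/mol; and the methyl member keeps the lower reaction energy from B3LYP-D3(BJ)/def2-SVP to B3LYP-D3(BJ)/def2-TZVP.

How often such an estimate holds was counted on some computed cases of the class; for further cases it may hold less often.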